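`C=[C:5](O)[CH:8](O)[C:7](N)=[O:2]`

Start with the bonds: C5-O2 forms and C8-C5 breaks in the reaction `C=[C:5](O)[CH:8](O)[C:7](N)=[O:2]>>C=[C:5](O)[O:2]/[C:7](N)=[CH:8]/O`. The steps of one class all share one pattern of changing bonds between the same elements; in this step a carbon-oxygen bond forms, a carbon-carbon bond breaks, a carbon-carbon single bond becomes a double bond and a carbon-oxygen double bond becomes a single bond; the members are steps that start from one molecule, taken from two public data sets and computed anew. Of a structure only the changing bonds, and which of them have an atom in common, decide on membership; 10 non-hydrogen atoms is the largest member's size.

What are you looking at on the left? You have a chain of four carbons, with a primary amide group at one end and a methylene end at the other. C7 is the amide carbon: it bears the amino group, the doubly bonded O2 and C8. C8 bears one hydrogen and a hydroxyl group, and it links C7 to C5. C5 bears a hydroxyl group and is doubly bonded to the methylene carbon. Where does the unit around C5 end up? You find it bound to C8 on the left and to O2 on the right. What happens along the C7 side? C8-C7 rises to a double bond, and C7-O2 drops to a single bond. At the saddle point, C5, O2, C7 and C8 are the reacting atoms, and they form a ring of four atoms. What is new in the product? O2 is now an ether oxygen between C5 and C7, and the new double bond carries the amino group at C7 and a hydroxyl group and a hydrogen at C8.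

In this class one molecule passes through the saddle point; level, geometries and harmonic frequencies: B3LYP-D3(BJ)/def2-SVP, gas phase; both barriers count from the minimum at the reactant end of the path. No vibration is ever at rest; what all of them keep at absolute zero is the zero-point energy, and its change enters the barrier. This step has an electronic barrier of 83.3 kcal/mol; with zero-point energy it stands at 80.4 kcal/mol: a correction of -2.9 kcal/mol. Over 244 counted steps of the class: a median correction of -2.4 kcal/mol, -3.3 kcal/mol to -1.3 kcal/mol for four in five; this step's correction lies inside that range. To estimate a further step of this class, take 2.4 kcal/mol off its electronic barrier and expect to be within 1.1 kcal/mol, as for at least four in five counted steps. For this step the median correction gives 80.9 kcal/mol, the computed barrier 80.4 kcal/mol: a gap of 0.5 kcal/mol, inside the margin.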